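`[N-:4]=[N+:6]=[O:2].C/[CH:7]=[CH:9]/C1CCC1>>C[C@@H:7]1[O:2][N:6]=[N:4][C@H:9]1C1CCC1`

`[N-:4]=[N+:6]=[O:2].C/[CH:7]=[CH:9]/CC#N>>C[C@@H:7]1[O:2][N:6]=[N:4][C@H:9]1CC#N`

As drawn, from left to right, either reaction is a 1,3-dipolar cycloaddition of nitrous oxide to an alkene.

Same in both: nitrous oxide is a linear chain of three atoms, N4, N6, O2, with N6 in the middle carrying the formal plus charge and N4 the formal minus. Its partner is a trans alkene with a methyl group on C7. Two bonds form: O2-C7 and N4-C9. C7-C9 drops to a single bond, and O2-N6 drops to a single bond as well. Nothing breaks outright as drawn.

The one thing changed is the group on C9. In the cyclobutyl member it is a saturated carbon ring of four atoms, joined to C9 through one ring carbon. In the cyanomethyl member it is a methylene carrying a cyano group, with the methylene carbon joined to C9. Either way the group sits directly on a reacting atom, C9, the alkene carbon that takes up the new bond to N4. No atom of the group itself changes a bond.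

Each product is a ring of five atoms, in the order C7, O2, N6, N4, C9, with the two nitrogens joined by a double bond. The methyl group stays on C7 and the varied group on C9, and both carbons are stereocentres as drawn.

Either member's barrier starts from the separated molecules; both media use one set of geometries, optimised in the gas phase; at 1.0 kcal/mol or less a gap counts as too close to call; every barrier below is an electronic energy at B3LYP-D3(BJ)/def2-SVP.

In the gas phase, the cyclobutyl member has a barrier of 22.5 kcal/mol and the cyanomethyl member one of 23.8 kcal/mol; the cyclobutyl member's is the lower by 1.3 kcal/mol.

In a conductor-like polarizable continuum model of toluene one finds a barrier of 22.5 kcal/mol for the cyclobutyl member and of 23.8 kcal/mol for the cyanomethyl member; the cyclobutyl member's is the lower by 1.3 kcal/mol.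

From the gas phase to the conductor-like model of toluene the cyclobutyl member's barrier moves by 0.0 kcal/mol and the cyanomethyl member's by 0.0 kcal/mol; the gap, the cyanomethyl member's barrier less the cyclobutyl member's, stays at +1.3 kcal/mol: unchanged to the tenth.

With 214 pairs of 201 reactions of this class counted, a gap moves by 0.2 kcal/mol in the median where a barrier moves by 0.2 kcal/mol (sizes alone), and by 0.5 kcal/mol or less in eight pairs of ten; of the 120 pairs whose gap is called in the gas phase, the order in the conductor-like model of toluene is the same in 114, the reverse in none and too close to call in 6; the count takes in this pair too.

Should a further pair of this class come up, take the gap in the gas phase as the estimate of the gap in the conductor-like model of toluene, usually to within 0.5 kcal/mol; a barrier's own median move, 0.2 kcal/mol, does not exceed a gap's 0.2 kcal/mol; none of these numbers says how accurate the continuum model is.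

For this pair the gap's move is 0.0 kcal/mol: within the 0.5 kcal/mol that covers eight cases of ten; the order of the two holds, with the cyclobutyl member the lower in the gas phase as in the conductor-like model of toluene.

How often such an estimate holds was counted on some computed cases of the class; for further cases it may hold less often.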